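Which bonds have to be made and broken in `[H]/N=[C:8]([C:7](N)=O)/[C:9](O)=[CH:5]/N>>N=[C:8]=[C:9](O)[CH:5](N)[C:7](N)=O`, and between which labelled atoms? A carbon-carbon bond forms, a carbon-carbon bond breaks, a carbon-carbon single bond becomes a double bond and a carbon-carbon double bond becomes a single bond: this pattern the step shares with the other members of its class, steps that start from one molecule, all from two public data sets, all recomputed at one level. The sorting looks at the changing bonds and at which of them share an atom, at nothing beyond in the molecule; the members hold up to 10 non-hydrogen atoms.

What do you have in front of you? The reactant is an open chain of four carbons, joined in the order C7, C8, C9, C5. C7 is the carbon of a primary amide group: it carries a carbonyl oxygen and an amino group, and its one bond to the rest of the chain runs to C8. C8 carries a doubly bonded nitrogen, and that nitrogen bears one hydrogen. C9 carries a hydroxyl group and is doubly bonded to C5. C5 carries one hydrogen and an amino group, so both ends of this double bond bear a heteroatom.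

Where does the amide carbon end up? On C5: C7-C5 forms and C7-C8 breaks. What happens to the two bonds between C8, C9 and C5? C9-C8 rises to a double bond and C9-C5 drops to a single bond. At the saddle point the reacting atoms C7, C8, C9 and C5 form a ring of four atoms. What is new in the product? C5 now bears the amide group beside its hydrogen and amino group, and C8, stripped of that group, has two double bonds, one to its nitrogen and one to C9.

Both barriers count from the minimum at the reactant end of the path, at B3LYP-D3(BJ)/def2-SVP, with geometries and harmonic frequencies of that level, as an ideal gas at 298.15 K and 1 atm; in this class one molecule passes through the saddle point. From electronic to Gibbs free energy a barrier adds three changes: zero-point energy, thermal enthalpy, and entropy times minus the temperature. The electronic barrier of this step, 80.2 kcal/mol, becomes 76.4 kcal/mol in free energy: the correction amounts to -3.8 kcal/mol. The entropy term alone comes to -0.8 kcal/mol: a single molecule keeps its translation and nearly all its rotation on the way to the saddle point. Four in five of 812 counted steps of the class show a correction from -3.8 kcal/mol to -0.1 kcal/mol, median -2.1 kcal/mol; this step's correction lies at the lower end of that range. Taking 2.1 kcal/mol off the electronic barrier of each of these steps gave the one in free energy to within 2.0 kcal/mol in at least four cases in five: the margin to keep. Checked on this step itself: 78.1 kcal/mol from the rule, 76.4 kcal/mol from the calculation, a distance of 1.7 kcal/mol, inside the margin.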